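Take the step as drawn, and keep your eye on the structures: `COC(=O)[CH2:1][C:6]1([Se@@:4](C)=[O:5])CCCC1>>COC(=O)[CH:1]=[C:6]1CCCC1.C[Se:4][OH:5]`. The step drawn here, read from left to right, is a selenoxide syn elimination.

What sits on the reacting atoms? You find C1 as a methylene carbon that carries the methyl ester group and holds H1. Next to it stands C6, a member of a five-membered all-carbon ring, and C6 bears Se4 and no hydrogen. And on selenium? Se4 carries a methyl group and O5, drawn as a doubly bonded oxygen.

Now, which bonds change? Follow H1: it passes from C1 to O5, and you can write that as H1-C1 breaks and H1-O5 forms. C6-Se4 breaks in the same step, Se4-O5 drops to a single bond, and C1-C6 rises to a double bond. In the alkene `COC(=O)[CH:1]=[C:6]1CCCC1` this double bond lies outside the ring. What becomes of selenium? In the other product, `C[Se:4][OH:5]`, Se4 is bonded to the methyl group and to O5, which now bears the former H1.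

Every structure stays as optimised in the gas phase; a solvent model changes the energy alone; the level is B3LYP-D3(BJ)/def2-SVP throughout, and the kind of energy is electronic; each barrier stands above the reactant at its lowest located minimum. From the gas phase to a conductor-like polarizable continuum model of acetonitrile this step's barrier goes from 15.0 kcal/mol to 15.6 kcal/mol; the shift with the change of medium is +0.6 kcal/mol. Across the 134 steps counted in this class, the median shift of the barrier is +2.1 kcal/mol; eight of ten lie between +0.8 kcal/mol and +3.0 kcal/mol; this step, itself counted, lies below that span. When a further step of the class is taken up, the class's rule gives that step's barrier in the conductor-like model of acetonitrile as the one in the gas phase plus 2.1 kcal/mol, the margin being 1.3 kcal/mol, the span's greatest distance from the median; the margin is as wide as the shift scatters in the class and says nothing of a model's accuracy; at 1.3 kcal/mol the margin is over half of the median's 2.1 kcal/mol: the rule says which way the barrier shifts rather than how far. On the present step 15.0 kcal/mol plus 2.1 kcal/mol comes out at 17.1 kcal/mol, beside 15.6 kcal/mol computed in the conductor-like model of acetonitrile, and that leaves 1.5 kcal/mol, outside the margin; without the 2.1 kcal/mol of the rule the gap is 0.6 kcal/mol, the smaller of the two: here the 2.1 kcal/mol takes the estimate further off.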